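`C[C:7]#[N+:5][CH-:6][C:1](F)=[CH2:8]>>C[C:7]1=[N:5][CH:6]=[C:1](F)[CH2:8]1`

`CC(C)(C)[C:1](=[CH2:8])[CH-:6][N+:5]#[C:7]C>>CC(C)(C)[C:1]1=[CH:6][N:5]=[C:7](C)[CH2:8]1`

The pair shown is made of two reactions of a single class: each time, from left to right as drawn, a 1,5-electrocyclisation of a C-vinyl nitrile ylide.

The one change between the two reactions is the group on C1: a fluorine atom in the fluoro member, a tert-butyl group in the tert-butyl member. On the left-hand side of each stands an open chain. Its C7 carries a methyl group and is triple-bonded to N5; N5 carries a positive charge and is bonded to C6, which carries a negative charge; C6 is bonded to C1, and C1 is double-bonded to the methylene end, C8. On the right-hand side stands a five-membered ring with one nitrogen in it and no formal charges. The new bond in both members is C7-C8, which closes that ring. No bond breaks as drawn. C7-N5 drops to a double bond, C1-C8 drops to a single bond, and C6-C1 rises to a double bond. On both sides the changed group is attached to an atom whose own bonds change. That atom stands next to C8, one end of the new bond. The other end, C7, is further off, two bonds from C1 by way of C8.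

Lower means further towards the negative; at 1.0 kcal/mol or less apart, two reaction energies are too close to call; the four numbers rest on the structures optimised at B3LYP-D3(BJ)/def2-SVP; what is compared throughout is the electronic reaction energy in the gas phase; right-hand side less left-hand side, taken between the reactant and the product, each at its lowest located minimum: that is either member's reaction energy. The fluoro member has a reaction energy of -35.2 kcal/mol at B3LYP/def2-SVP, the tert-butyl member one of -43.2 kcal/mol; the difference comes to 8.0 kcal/mol, and the lower value belongs to the tert-butyl member. At B3LYP-D3(BJ)/def2-SVP the fluoro member shows a reaction energy of -36.7 kcal/mol, the tert-butyl member one of -43.9 kcal/mol; the two differ by 7.2 kcal/mol, with the tert-butyl member the lower. The difference, the tert-butyl member's reaction energy less the fluoro member's, is itself a reaction energy: that of a formal exchange, the tert-butyl member's reaction run forwards and the fluoro member's run backwards. The shifts from B3LYP/def2-SVP to B3LYP-D3(BJ)/def2-SVP are -1.5 kcal/mol (the fluoro member) and -0.7 kcal/mol (the tert-butyl member); that takes the difference from -8.0 kcal/mol to -7.2 kcal/mol: a change of 0.8 kcal/mol. The count for this class covers 121 pairs built from 108 reactions: a pair's difference changes by a median of 0.5 kcal/mol, against 0.9 kcal/mol for a reaction energy alone, both as sizes; in eight pairs out of ten the change is 0.9 kcal/mol or less; a lower member can be named at B3LYP/def2-SVP in 87 pairs: at B3LYP-D3(BJ)/def2-SVP the same member is lower in 78, the other in none, and the call is too close in 9; this pair was itself counted for the class. For one more pair from the class, take the difference at B3LYP-D3(BJ)/def2-SVP to be its value at B3LYP/def2-SVP: within 0.9 kcal/mol of that value eight times out of ten; in 78 of the 87 ranked pairs the lower member stays the same; a difference changes by 0.5 kcal/mol in the median, a reaction energy on its own shifts by 0.9 kcal/mol: more, though not twice as much; agreement between the two settings is counted; the accuracy of either level is a separate matter. This pair's own difference changes by 0.8 kcal/mol between the two settings, within the rule's 0.9 kcal/mol; the ranking is the same both times: the tert-butyl member lies lower at B3LYP/def2-SVP and at B3LYP-D3(BJ)/def2-SVP.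

How often such an estimate holds was counted on some computed cases of the class; for further cases it may hold less often.

B3LYP-D3(BJ)/def2-SVP puts the reaction energies too high: on the same geometries ωB97M-V/def2-TZVP gives -45.7 kcal/mol for the fluoro member and -52.4 kcal/mol for the tert-butyl member.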